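`C[C:2]#[N+:4][N-:8]c1ccccc1.c1csc([C:3]#[CH:7])c1`

C2-C3 and N8-C7 are the two bonds that have to be made in `C[C:2]#[N+:4][N-:8]c1ccccc1.c1csc([C:3]#[CH:7])c1>>C[c:2]1[n:4][n:8](-c2ccccc2)[cH:7][c:3]1-c1cccs1`. As drawn, from left to right, this step is a 1,3-dipolar cycloaddition of a nitrile imine to an alkyne. One partner, `C[C:2]#[N+:4][N-:8]c1ccccc1`, offers a chain of three atoms: C2 at one end, N4 in the middle and N8 at the other end. C2 carries a methyl group and is tied to N4 by a triple bond. N4 bears the formal plus charge, and N8 bears the formal minus charge along with a phenyl group. The other partner, `[CH:7]#[C:3]c1cccs1`, is a terminal alkyne on a thiophene ring: C3 is bonded to the ring carbon next to sulfur, and C7 carries the hydrogen of the triple bond C3-C7. Read from the labels, the thiophene-bearing C3 bonds to the methyl-bearing C2, and the hydrogen-bearing C7 bonds to the phenyl-bearing N8. The product, `C[c:2]1[n:4][n:8](-c2ccccc2)[cH:7][c:3]1-c1cccs1`, has a five-membered ring made of C2, N4, N8, C7 and C3. C2-N4 and C3-C7 each drop to a double bond in that ring as drawn, with nothing to break outright. The product as drawn carries neither of the formal charges. The methyl and thiophene groups end up on neighbouring ring carbons, and the hydrogen of C7 ends up on the ring carbon next to the phenyl-bearing nitrogen. The zero of every barrier is the separated molecules; the level is B3LYP-D3(BJ)/def2-SVP throughout, and the kind of energy is electronic; the structures are the gas-phase ones throughout, and a solvent model is laid on them in single-point calculations. This step's barrier stands at 3.6 kcal/mol in the gas phase and at 6.2 kcal/mol in a conductor-like polarizable continuum model of acetonitrile; the shift with the change of medium is +2.6 kcal/mol. Across the 341 steps counted in this class, eight of ten shifts lie from +1.3 kcal/mol to +3.1 kcal/mol, around a median of +2.1 kcal/mol; this step, itself counted, lies within that span. With a further step of the class in view, the estimate of the barrier in the conductor-like model of acetonitrile is the value in the gas phase plus 2.1 kcal/mol; that estimate has a margin of 1.0 kcal/mol (so far does the span reach from its median); the margin is as wide as the shift scatters in the class and says nothing of a model's accuracy. With this step's own numbers the rule reads 3.6 kcal/mol plus 2.1 kcal/mol, or 5.7 kcal/mol, and the calculation in the conductor-like model of acetonitrile has 6.2 kcal/mol; the gap, 0.5 kcal/mol, lies inside the margin; without the 2.1 kcal/mol of the rule the gap is 2.6 kcal/mol.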